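Three bonds are at stake in `N#Cc1cc[c:9]([C:1](=[O:5])[N-:2][Cl:3])cc1>>N#Cc1cc[c:9]([N:2]=[C:1]=[O:5])cc1.[Cl-:3]`: C9-N2 has to form, and C9-C1 and N2-Cl3 have to break. The step drawn here, read from left to right, is a Hofmann rearrangement of an N-haloamide anion to an isocyanate and a halide ion. Begin with what the drawing can vouch for. In the reactant, C1 carries O5 and N2 and stands on the ring carbon C9. N2 bears the negative charge and also Cl3. A cyano group stands on the ring, opposite C9. On the product side, N2 stands on C9, C1 is bound to N2 and O5 alone, and Cl3 is an ion on its own. C1-N2 rises to a double bond. So C9 has to exchange C1 for N2, and N2 has to give up Cl3.

Energies and bond orders have to come from the calculation, and their terms come ahead of any figure. Here, the bond orders are of Wiberg's kind, in the IAO basis. What follows is electronic energy at B3LYP-D3(BJ)/ma-def2-SVP (with p functions on hydrogen) in a conductor-like polarizable continuum model of water wherever nothing else is named, with each barrier counted from the minimum at the reactant end of the path; the geometries were optimised in that medium too.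

How far is C9 from N2 at the opening of the stretch in which the bonds change, and how long is N2-Cl3 there? 1% into the stretch of the path in which the bonds change, the electronic energy at B3LYP-D3(BJ)/ma-def2-SVP (with p functions on hydrogen) in a conductor-like polarizable continuum model of water stands at 4.1 kcal/mol above the minimum at the reactant end of the path; C9-N2 is 2.30 Å long (bond order 0.04), C9-C1 is 1.54 Å long (0.90), N2-Cl3 is 1.89 Å long (0.88).

How high is the transition state that C9 has to pass on its way from C1 to N2? The calculation returns a barrier in electronic energy above the minimum at the reactant end of the path at B3LYP-D3(BJ)/ma-def2-SVP (with p functions on hydrogen) in a conductor-like polarizable continuum model of water that comes to 16.7 kcal/mol. Beside it stands a barrier in electronic energy above the minimum at the reactant end of the path at ωB97M-V/def2-TZVP//B3LYP-D3(BJ)/ma-def2-SVP (with p functions on hydrogen) in a conductor-like polarizable continuum model of water that comes to 24.1 kcal/mol.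

Where on the path does that transition state lie? The transition state lies at 39% of the stretch of the path in which the bonds change. And how far have the three bonds come there, by bond order? The three forming and breaking bonds have made 43% of their change in bond order at the transition state, on average: by that measure (under 40% early, over 60% late) it is central; where it lies on the way, in per cent of the stretch, is another measure.

Do the bonds change together or one after the other? Along the path N2-Cl3 changes before C9-N2, and along the path C9-C1 lags behind N2-Cl3. Is N2-Cl3 also in front at the transition state itself? At the transition state, C9-N2 is less advanced than N2-Cl3, and at the transition state, C9-C1 is less advanced than N2-Cl3. At which point of the stretch does each of the three bonds reach the midpoint of its change? N2-Cl3 reaches half of its change at 32% of the stretch of the path in which the bonds change, C9-N2 reaches half of its change at 50% of that stretch, and C9-C1 reaches half of its change at 49% of that stretch. The path has a single stage.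

What is left of C9-C1 and N2-Cl3 on the far side of the transition state, and how long is C9-N2 by then? 75% into the stretch of the path in which the bonds change, the electronic energy at B3LYP-D3(BJ)/ma-def2-SVP (with p functions on hydrogen) in a conductor-like polarizable continuum model of water stands at 15.2 kcal/mol below the minimum at the reactant end of the path; C9-N2 is 1.48 Å long (bond order 0.89), C9-C1 is 1.96 Å long (0.13), N2-Cl3 is 2.86 Å long (0.01). At 75% of that stretch the path is not yet at its end: the energy there lies 30.4 kcal/mol above the minimum at the product end of the path. For the whole step the calculation finds a -45.6 kcal/mol reaction energy in electronic energy between the minima at the two ends of the path at B3LYP-D3(BJ)/ma-def2-SVP (with p functions on hydrogen) in a conductor-like polarizable continuum model of water. On the same geometries the more reliable ωB97M-V/def2-TZVP gives this step a reaction energy of -37.2 kcal/mol.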